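`[H]/[N:3]=[C:6]([O:7]C)/[C:8](O)=[C:2](\C)N`

Start with me on what you can read off the drawing: a methoxy group and an imine nitrogen, N3, both sit on C6, and a hydroxyl group sits on the neighbouring carbon, C8: `[H]/[N:3]=[C:6]([O:7]C)/[C:8](O)=[C:2](\C)N>>C[O:7][C:2](C)(N)[C:8](O)=[C:6]=[NH:3]`.

A carbon-oxygen bond forms, a carbon-oxygen bond breaks, a carbon-carbon single bond becomes a double bond and a carbon-carbon double bond becomes a single bond: this pattern the step shares with the other members of its class, steps that start from one molecule, all from two public data sets, all recomputed alike. In the steps of one class the same bonds change and the same ones share an atom; the members have at most 10 non-hydrogen atoms.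

What is the reactant, then? You have one open-chain molecule: N3 carries one hydrogen and is double-bonded to C6, C6 is singly bonded to C8, and C8 is double-bonded to C2. What sits on C2? You find a methyl group and an amino group there. Where does the methoxy group go? Its oxygen, O7, moves from C6 to C2, the other end of the carbon-carbon double bond. C6-O7 breaks and C2-O7 forms in the same step. C8-C2 drops to a single bond, and C6-C8 rises to a double bond. At the saddle point, four of the five labelled atoms form a ring, and the fifth lies outside it. And what is new in the product? C2 now bears the methoxy group as well, and C8, C6 and N3 form an unbroken row joined by two double bonds.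

Geometries from B3LYP-D3(BJ)/def2-SVP; on them electronic energies in the gas phase, barriers from the minimum at the reactant end of the path. This step's barrier is 69.3 kcal/mol at M06-2X/def2-TZVP and 65.4 kcal/mol at ωB97M-V/def2-TZVP: it moves by -3.9 kcal/mol. Of its class 302 steps are computed alike: for them that move has a median of -3.6 kcal/mol, and eight of ten lie between -4.7 kcal/mol and -2.9 kcal/mol: this step lies inside that span. For a next step of this class computed alike, add the class's median to its barrier at M06-2X/def2-TZVP and allow 1.1 kcal/mol either way for the barrier at ωB97M-V/def2-TZVP: eight of ten or more of the counted steps lay inside. Left as it stands, this step's 69.3 kcal/mol at M06-2X/def2-TZVP lies 3.9 kcal/mol from its barrier at ωB97M-V/def2-TZVP; with the median added the sum reads 65.7 kcal/mol and misses by 0.3 kcal/mol: within the allowance. This step belongs to the 302 steps counted.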